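The bonds to make and to change are named by the atom labels in this drawing: `C[C:3](/[CH:5]=[N:1]/c1ccncc1)=[N+:4]=[N-:6]>>C[c:3]1[cH:5][n:1](-c2ccncc2)[n:6][n:4]1`. The step drawn here, read from left to right, is a ring closure of an alpha-diazoimine to a 1,2,3-triazole. N1-N6 is the one bond that has to be made, and nothing on the drawing has to break outright. This new bond joins the imine nitrogen N1 to the end nitrogen N6 of the diazo group. C5-C3 is drawn as a single bond in the open chain, and it gains double-bond character in the ring. N1-C5 is the imine double bond, and it drops to a single bond, as does the C3-N4 double bond of the diazo group. N4-N6 is the link between the two nitrogens of the diazo group, and those two nitrogens stay bonded to each other in the ring.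

The reactant is an open chain with three groups on C3: a methyl group, the diazo group attached through N4, and C5. In the diazo group, N4 bears the formal positive charge and N6 the formal negative charge. C5 carries one hydrogen and is double-bonded to N1. N1 carries a pyridine ring, attached through the ring carbon opposite the pyridine nitrogen. The methyl group and the pyridine ring lie outside the bonds that change.

The product is a neutral five-membered ring made of C3, C5, N1, N6 and N4, with no formal charges. In it, C3 bears the methyl group, C5 its hydrogen and N1 the pyridine ring, while N6 and N4 bear nothing beyond their ring bonds.

Both barriers are electronic energies in the gas phase, counted from the minimum at the reactant end of the path, on geometries from B3LYP-D3(BJ)/def2-SVP. The barrier of this step: 6.9 kcal/mol at B3LYP-D3(BJ)/def2-SVP; 9.1 kcal/mol at ωB97M-V/def2-TZVP; the move, +2.2 kcal/mol. The class's own record, 31 steps computed alike: a median move of +2.3 kcal/mol, eight of ten from +2.1 kcal/mol to +2.3 kcal/mol: this step lies inside that span. A next step of this class computed alike: its barrier at B3LYP-D3(BJ)/def2-SVP plus the class's median, give or take 0.2 kcal/mol, is what to expect at ωB97M-V/def2-TZVP: it held in eight of ten or more of these steps. This step's own sum, 9.2 kcal/mol, misses its barrier at ωB97M-V/def2-TZVP by 0.1 kcal/mol: within the allowance; with nothing added the two barriers lie 2.2 kcal/mol apart; this step is one of the 31 steps counted.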